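One bond has to be made in `C[C:7](=[CH2:2])[CH-:3][N+:6]#[C:8]c1ccc(F)cc1>>C[C:7]1=[CH:3][N:6]=[C:8](c2ccc(F)cc2)[CH2:2]1`: C8-C2, which joins the carbon that carries the fluorophenyl group to the methylene end of the vinyl unit. No bond has to be broken outright. The drawing asks for a reshuffling around that new bond instead: C7-C2 drops to a single bond, C3-C7 rises to a double bond, and C8-N6 drops to a double bond. The left side carries a negative charge on C3 and a positive charge on N6. The right side is neutral, and C7, C3, N6, C8 and C2 make up its five-membered ring. The methyl group stays on C7 and the fluorophenyl group stays on C8. The step drawn here, read from left to right, is a 1,5-electrocyclisation of a C-vinyl nitrile ylide.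

The saddle point and the minima on both sides were optimised at B3LYP-D3(BJ)/def2-SVP, the geometry's own level, and each other level named below is a single point on those geometries. Three questions are open. How far does the barrier shift in going to each of the other levels? How high is the barrier at each of them? And what reaction energy does each level give for the step? The level here is B3LYP-D3(BJ)/def2-SVP in the gas phase and the kind of energy electronic energy, save where another is named; a barrier is measured from the reactant at its lowest located minimum.

The basis set is what changes in the first single point: from B3LYP-D3(BJ)/def2-SVP to B3LYP-D3(BJ)/def2-TZVP//B3LYP-D3(BJ)/def2-SVP the barrier, counted from the reactant at its lowest located minimum, moves by 0.5 kcal/mol, which counts as about the same; both barriers are in electronic energy in the gas phase. The second single point brings another basis set again, and for it from B3LYP-D3(BJ)/def2-SVP to B3LYP/6-31G(d)//B3LYP-D3(BJ)/def2-SVP the barrier, counted from the reactant at its lowest located minimum, moves by 0.1 kcal/mol, which counts as about the same (this shift includes the effect of dropping the dispersion correction); both barriers are in electronic energy in the gas phase. In the third, the functional changes and the basis set stays as it was: from B3LYP-D3(BJ)/def2-SVP to ωB97X-D/def2-SVP//B3LYP-D3(BJ)/def2-SVP the barrier, counted from the reactant at its lowest located minimum, moves by 0.2 kcal/mol, which counts as about the same; both barriers are in electronic energy in the gas phase. The fourth changes functional and basis set at once, and here from B3LYP-D3(BJ)/def2-SVP to ωB97M-V/def2-TZVP//B3LYP-D3(BJ)/def2-SVP the barrier, counted from the reactant at its lowest located minimum, falls by 2.2 kcal/mol; both barriers are in electronic energy in the gas phase.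

Now the barriers themselves, starting from the geometry's own level. The closure of the ring through C8-C2 has a barrier above the reactant at its lowest located minimum, in electronic energy at B3LYP-D3(BJ)/def2-SVP in the gas phase that comes to 12.8 kcal/mol. The first single point gives a barrier above the reactant at its lowest located minimum, in electronic energy at B3LYP-D3(BJ)/def2-TZVP//B3LYP-D3(BJ)/def2-SVP in the gas phase that comes to 12.3 kcal/mol. From the second comes a barrier above the reactant at its lowest located minimum, in electronic energy at B3LYP/6-31G(d)//B3LYP-D3(BJ)/def2-SVP in the gas phase that comes to 12.9 kcal/mol. The third yields a barrier above the reactant at its lowest located minimum, in electronic energy at ωB97X-D/def2-SVP//B3LYP-D3(BJ)/def2-SVP in the gas phase that comes to 12.6 kcal/mol. The fourth closes the series with a barrier above the reactant at its lowest located minimum, in electronic energy at ωB97M-V/def2-TZVP//B3LYP-D3(BJ)/def2-SVP in the gas phase that comes to 10.6 kcal/mol.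

What remains is the energy between the two ends of the step, taken in the same order. The open ylide and the ring are separated by a -42.3 kcal/mol reaction energy between the reactant and the product, each at its lowest located minimum, in electronic energy at B3LYP-D3(BJ)/def2-SVP in the gas phase. The first single point gives a -40.5 kcal/mol reaction energy between the reactant and the product, each at its lowest located minimum, in electronic energy at B3LYP-D3(BJ)/def2-TZVP//B3LYP-D3(BJ)/def2-SVP in the gas phase. From the second comes a -43.2 kcal/mol reaction energy between the reactant and the product, each at its lowest located minimum, in electronic energy at B3LYP/6-31G(d)//B3LYP-D3(BJ)/def2-SVP in the gas phase. The third yields a -49.9 kcal/mol reaction energy between the reactant and the product, each at its lowest located minimum, in electronic energy at ωB97X-D/def2-SVP//B3LYP-D3(BJ)/def2-SVP in the gas phase. The fourth closes this series with a -49.8 kcal/mol reaction energy between the reactant and the product, each at its lowest located minimum, in electronic energy at ωB97M-V/def2-TZVP//B3LYP-D3(BJ)/def2-SVP in the gas phase.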